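An acetate group sits on one carbon of a two-carbon link in the reactant and a trimethylsilyloxy group sits on the other, as the step shows when drawn: `C[Si](C)(C)O[CH2:6][CH2:9][O:8][C:1](C)=[O:4]>>C[C:1]([OH:4])=[O:8].C[Si](C)(C)O[CH:6]=[CH2:9]`. As drawn, from left to right, this step is an ester pyrolysis (syn elimination of an acid from a carboxylic or carbonic ester).

What does each reacting atom bear in the reactant? C9 is a methylene carbon bonded to C6 and to the ester oxygen O8. C6 is a methylene carbon too: it bears the silyloxy oxygen, C9, H6 and a second hydrogen. C1 is the carbonyl carbon of the acetate group, with a methyl group, the single-bonded O8 and the double-bonded O4. The silicon atom and its three methyl groups stand outside the reacting atoms.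

Which atoms take part? There are six: H6, C6, C9, O8, C1 and O4. As drawn they make an open chain with O4 at one end and H6 at the other. At the saddle point the reacting atoms form a ring of six atoms.

Which bonds change? One bond forms: H6-O4. Two bonds break: H6-C6 and C9-O8. Three bonds keep their atoms and change order: C6-C9 rises to a double bond, O8-C1 rises to a double bond, and C1-O4 drops to a single bond.

What comes out of the step? One molecule gives two. Acetic acid, `C[C:1]([OH:4])=[O:8]`, has O8 as its carbonyl oxygen and O4 as its hydroxyl oxygen, bearing H6. The other product is the vinyl silyl ether `C[Si](C)(C)O[CH:6]=[CH2:9]`, in which C6 bears the silyloxy oxygen and a single hydrogen, and C9 is a terminal methylene carbon.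

The geometries come from B3LYP-D3(BJ)/def2-SVP; the barriers, electronic energies in the gas phase, count from the reactant at its lowest located minimum. This step's barrier is 50.4 kcal/mol at B3LYP-D3(BJ)/def2-SVP and 56.1 kcal/mol at ωB97M-V/def2-TZVP: it moves by +5.7 kcal/mol. For that change the class's median is +4.6 kcal/mol over 95 steps computed alike; eight of ten lie between +3.4 kcal/mol and +6.2 kcal/mol; this step lies inside that span. What to allow for on a next step of this class computed alike: 1.6 kcal/mol around the barrier at B3LYP-D3(BJ)/def2-SVP with the class's median added, as in eight of ten or more of these steps. This step's own sum, 55.0 kcal/mol, misses its barrier at ωB97M-V/def2-TZVP by 1.1 kcal/mol: within the allowance; taken as it is, the barrier at B3LYP-D3(BJ)/def2-SVP misses that at ωB97M-V/def2-TZVP by 5.7 kcal/mol; this step is itself among the 95 steps counted.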